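`CC[C:3](C)=[N+:9]=[N-:6].C1CC1[C:8]#[CH:5]`

Before any number, what do the drawings themselves say? Every member starts from the same diazo compound, `CC[C:3](C)=[N+:9]=[N-:6]`, whose carbon C3 carries a methyl group and an ethyl group. N9 stands next to C3, and N6 is the terminal nitrogen. The other molecule is a terminal alkyne: C5 bears a hydrogen, and C8 bears the group that changes from member to member. For the cyclopropyl member the whole step is `CC[C:3](C)=[N+:9]=[N-:6].C1CC1[C:8]#[CH:5]>>CC[C@@:3]1(C)[N:9]=[N:6][C:8](C2CC2)=[CH:5]1`. Two bonds form, C3-C5 and N6-C8. The reacting atoms C3, C5, C8, N6 and N9 make a ring of five atoms at the transition state. In the drawn product C5 and C8 share a double bond, N9 and N6 share another, and C3 is a ring carbon that still carries its methyl and ethyl groups. The changing group sits directly on C8, and C8 is the atom that takes up the new bond to N6.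

What differs, atom by atom? In five members C8 is bound to carbon: the methyl, ethyl, cyclopropyl, hydroxymethyl and methoxymethyl members. Among those five, the hydroxymethyl and methoxymethyl members carry an oxygen on the carbon attached to C8, as in `[CH:5]#[C:8]CO` and `[CH:5]#[C:8]COC`. In two members C8 is bound to oxygen: the methoxy member, `[CH:5]#[C:8]OC`, and the ethoxy member, `[CH:5]#[C:8]OCC`. In the methylthio member, `[CH:5]#[C:8]SC`, C8 is bound to sulfur.

What would one expect from these structures alone? A dialkyl diazo compound should behave as an electron-rich dipole, and C3 should be the nucleophilic end that reaches C5. The forecaster reasoned that the barrier would depend mainly on how low the empty orbital of the alkyne would lie. Anything that made C5 electron-poor should help, and anything that pushed density toward C5 should hurt. The forecaster expected the alkoxy groups to be the strongest donors, and it expected them to push density onto the very carbon under attack. The ethoxy and methoxy members should have the highest barriers, with ethoxy slightly above methoxy as the marginally better donor. Methylthio should donate less, and sulfur should help accept density, which would put that member clearly below the alkoxy pair and above the plain alkyl groups. The cyclopropyl group should act as a mild conjugating donor, which would place its member a little above ethyl and methyl. Ethyl should stand slightly above methyl as the slightly stronger donor. The hydroxymethyl and methoxymethyl groups should lower the empty orbital of the alkyne through an oxygen one atom away from C8. The free hydroxyl might also reach toward the nitrogen lone pairs, and that should give the hydroxymethyl member the lowest barrier, with the methoxymethyl member next.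

A test needs an energy scale. Unless something else is named, an energy here is an electronic energy at ωB97M-V/def2-TZVP on geometries from B3LYP-D3(BJ)/def2-SVP in the gas phase, and a barrier is counted from the separated molecules. What has to be known now is the height of each barrier. The blind forecast that the barriers would rise in the order the hydroxymethyl member, the methoxymethyl member, the methyl member, the ethyl member, the methylthio member, the cyclopropyl member, the methoxy member and the ethoxy member does not hold: in rising order of the barrier in electronic energy above the separated molecules at ωB97M-V/def2-TZVP//B3LYP-D3(BJ)/def2-SVP in the gas phase: the hydroxymethyl member, 8.9 kcal/mol, and the methylthio member, 8.9 kcal/mol, and the methoxymethyl member, 9.3 kcal/mol, about the same; the cyclopropyl member, 11.7 kcal/mol, and the ethoxy member, 11.9 kcal/mol, and the ethyl member, 11.9 kcal/mol, about the same; the methoxy member, 13.0 kcal/mol, and the methyl member, 13.4 kcal/mol, about the same.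

How wide is the whole spread? The calculation spans a range of 4.5 kcal/mol between the lowest and the highest value of the barrier in electronic energy above the separated molecules at ωB97M-V/def2-TZVP//B3LYP-D3(BJ)/def2-SVP in the gas phase in the series. Is that spread tied to one method? The second set of energies in the calculation covers a range of 5.3 kcal/mol between the lowest and the highest value of the barrier in electronic energy above the separated molecules at B3LYP-D3(BJ)/def2-SVP in the gas phase in the series. That set contains a 5.0 kcal/mol barrier in electronic energy above the separated molecules at B3LYP-D3(BJ)/def2-SVP in the gas phase for the hydroxymethyl member. It also contains a 10.3 kcal/mol barrier in electronic energy above the separated molecules at B3LYP-D3(BJ)/def2-SVP in the gas phase for the methyl member.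

Which other quantity changes along with the barrier? One candidate at a time, beginning with the reaction energy. In rising order of the reaction energy in electronic energy between the separate, relaxed molecules of the two sides at ωB97M-V/def2-TZVP//B3LYP-D3(BJ)/def2-SVP in the gas phase: the methoxy member, -69.5 kcal/mol, and the ethoxy member, -69.2 kcal/mol, about the same; the hydroxymethyl member, -62.3 kcal/mol, and the methoxymethyl member, -62.0 kcal/mol, about the same; the ethyl member, -60.7 kcal/mol, and the methylthio member, -60.4 kcal/mol, and the cyclopropyl member, -60.1 kcal/mol, and the methyl member, -60.0 kcal/mol, about the same. Does the reaction energy go along with the barrier here?

Among the eight members, in eight of the fifteen pairs that differ in both, the lower barrier in electronic energy above the separated molecules at ωB97M-V/def2-TZVP//B3LYP-D3(BJ)/def2-SVP in the gas phase goes with the higher reaction energy between the separate, relaxed molecules of the two sides, in the other seven with the lower: the two do not go one way together; in six further pairs the barrier differs though the reaction energy does not.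

Now the two forming bonds at the transition state, group by group. For three carbon-bound members the optimised structures show 2.23 Å for C3-C5 and 2.39 Å for N6-C8 at the transition state of the methyl member, 2.24 Å for C3-C5 and 2.38 Å for N6-C8 at the transition state of the ethyl member and 2.24 Å for C3-C5 and 2.40 Å for N6-C8 at the transition state of the cyclopropyl member. The two members with oxygen one atom from C8 have 2.23 Å for C3-C5 and 2.40 Å for N6-C8 at the transition state of the methoxymethyl member and 2.20 Å for C3-C5 and 2.45 Å for N6-C8 at the transition state of the hydroxymethyl member. With oxygen or sulfur on C8 the structures have 2.26 Å for C3-C5 and 2.47 Å for N6-C8 at the transition state of the methoxy member, 2.25 Å for C3-C5 and 2.49 Å for N6-C8 at the transition state of the ethoxy member and 2.20 Å for C3-C5 and 2.47 Å for N6-C8 at the transition state of the methylthio member. Does the N6-C8 distance go along with the barrier here?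

Among the eight members, in seven of the twelve pairs that differ in both, the lower barrier in electronic energy above the separated molecules at ωB97M-V/def2-TZVP//B3LYP-D3(BJ)/def2-SVP in the gas phase goes with the longer N6-C8 distance at the transition state, in the other five with the shorter: the two do not go one way together; in nine further pairs the barrier differs though that distance does not.

The next quantity needs a definition of its own. Bond orders are Wiberg bond orders in the IAO basis, at B3LYP-D3(BJ)/def2-SVP. How far have the bonds come, then? The transition state is early in all eight members. Member by member, on average the two forming bonds stand at 25% of their change in bond order at the transition state of the methyl member, and on average the two forming bonds stand at 25% of their change in bond order at the transition state of the hydroxymethyl member. For the pair with oxygen on C8, on average the two forming bonds stand at 22% of their change in bond order at the transition state of the methoxy member, and on average the two forming bonds stand at 22% of their change in bond order at the transition state of the ethoxy member. With sulfur on C8, on average the two forming bonds stand at 23% of their change in bond order at the transition state of the methylthio member. How evenly do the two forming bonds share the change? In rising order of the synchronicity at the transition state: the methylthio member, 0.74; the hydroxymethyl member, 0.80, and the ethoxy member, 0.81, and the methoxymethyl member, 0.81, and the methoxy member, 0.82, and the cyclopropyl member, 0.83, and the methyl member, 0.84, and the ethyl member, 0.85, about the same.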